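`C[NH:2][C:8](=O)[CH:1](C)[N:5](C)C`

A: Start with what is drawn. C8 carries the carbonyl oxygen and N2, and N2 bears one methyl group and one hydrogen. Its neighbour C1 carries a methyl group, a hydrogen and N5, and N5 bears two methyl groups. C1 and C8 are joined to each other.

B: And the step itself?

A: It is `C[NH:2][C:8](=O)[CH:1](C)[N:5](C)C>>C[NH:2][CH:1](C)[C:8](=O)[N:5](C)C`. The two nitrogens trade carbons: C1-N2 and N5-C8 form, while C1-N5 and N2-C8 break. At the transition state the reacting atoms form a ring of four atoms.

B: What would one expect from the structures alone?

A: The forecaster reasoned that a tight ring of four atoms would cost a great deal of electronic energy. It expected a barrier beyond those of ordinary nucleophilic substitutions.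

B: Which bond would move first?

A: The forecaster reasoned that the lone pair of N5 would reach toward the electrophilic carbon C8 and build N5-C8 first. It reasoned that N2 would swing onto C1 only once that ring had closed. So it expected N5-C8 to change before C1-N2. It concluded that the path would run in two stages.

B: And the position of the saddle?

A: The forecaster judged that reactant and product would be very close in stability, so the transition state should be central.

B: What do the numbers rest on?

A: The level is B3LYP-D3(BJ)/def2-SVP in the gas phase and the energies are given in electronic energy, unless something else is named; a barrier is counted from the minimum at the reactant end of the path. The bond orders are of Wiberg's kind, in the IAO basis.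

B: Then look at N5-C8 and C1-N5 on the way up. Where do the atoms stand?

A: At 25% of the stretch of the path in which the bonds change the electronic energy at B3LYP-D3(BJ)/def2-SVP in the gas phase is 75.8 kcal/mol above the minimum at the reactant end of the path, with C1-N2 at 2.51 Å (bond order 0.02), N5-C8 at 1.73 Å (0.48), C1-N5 at 1.92 Å (0.70), N2-C8 at 1.42 Å (1.02).

B: Where does the transition state lie?

A: The transition state lies at 53% of the stretch of the path in which the bonds change. The blind forecast that the transition state would be central holds: judged by how far the bond changes have come at the transition state, 52% on average (under 40% early, over 60% late), the transition state is central; the per cent of the stretch says where it lies on the way, which is another measure.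

B: How high is it?

A: The calculation finds a 94.7 kcal/mol barrier in electronic energy above the minimum at the reactant end of the path at ωB97M-V/def2-TZVP//B3LYP-D3(BJ)/def2-SVP in the gas phase. The path itself has a 90.5 kcal/mol barrier in electronic energy above the minimum at the reactant end of the path at B3LYP-D3(BJ)/def2-SVP in the gas phase. The blind forecast of 60.0 kcal/mol for the barrier in electronic energy above the minimum at the reactant end of the path at B3LYP-D3(BJ)/def2-SVP in the gas phase lies 30.5 kcal/mol under the calculated value.

B: Do the bonds change together or one after the other?

A: The blind forecast that N5-C8 would change before C1-N2 along the path holds: along the path C1-N2 lags behind N5-C8. N5-C8 is half changed at 34% of the stretch of the path in which the bonds change, and C1-N2 is half changed at 62% of that stretch. As for the shape of the path, the blind forecast that the path would run in two stages does not hold: the path runs in one stage.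

B: And what of C1-N2 and N2-C8 further on?

A: At 76% of the stretch of the path in which the bonds change the electronic energy at B3LYP-D3(BJ)/def2-SVP in the gas phase is 75.6 kcal/mol above the minimum at the reactant end of the path, with C1-N2 at 1.85 Å (bond order 0.74), N5-C8 at 1.43 Å (0.99), C1-N5 at 2.45 Å (0.02), N2-C8 at 1.66 Å (0.56). The point at 76% of that stretch is not the path's end: its energy stands 78.6 kcal/mol above the minimum at the product end of the path. Last comes a reaction energy in electronic energy between the minima at the two ends of the path at B3LYP-D3(BJ)/def2-SVP in the gas phase that comes to -3.0 kcal/mol.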